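The bonds to be made and broken stand in the labelled reaction `CS[C:8]1=[C:9](C)[C@:7]2(F)[C:5](=O)[O:4][C@H:1]1[CH:2]=[CH:3]2>>O=[C:5]=[O:4].CS[c:8]1[cH:1][cH:2][cH:3][c:7](F)[c:9]1C`. As drawn, from left to right, this step is a retro-Diels-Alder loss of carbon dioxide from the bicyclic adduct of a 2-pyrone and an alkyne. On the left stands one molecule, a bicycle whose bridgehead carbons C1 and C7 are linked by three two-atom bridges: C2 and C3, C8 and C9, and the lactone unit of O4 and C5. On the right stand two molecules: carbon dioxide and a benzene ring bearing fluorine, methyl and methylthio groups. Two bonds break, C7-C5 and C1-O4. Both belong to the lactone bridge, whose atoms C5 and O4 leave as carbon dioxide along with the carbonyl oxygen on C5. No new connection between atoms appears on the product side; what is new lies in bonds present on both sides. O4-C5, a single bond in the lactone, rises to a double bond. The six carbons of the benzene ring are already a ring in the bicycle. In that ring, C3-C2 and C9-C8 are drawn double on the left and stand as benzene ring bonds on the right, while C7-C3, C7-C9, C2-C1 and C1-C8 gain double-bond character. C7, the atom at which C7-C5 breaks, carries the fluorine; C1, the atom at which C1-O4 breaks, carries a hydrogen. C8 carries the methylthio group, and C9 the methyl group. Both reaction energies are taken between the separate, relaxed molecules of the two sides, the reactant side's energy being taken off the product side's; the class is one in which one molecule becomes two; the geometries, the harmonic frequencies and the energies all come from one level, B3LYP-D3(BJ)/def2-SVP in the gas phase; each species counts as an ideal gas at 1 atm, 298.15 K. The correction of this step is -12.8 kcal/mol: its reaction energy is -48.4 kcal/mol in electronic energy and -61.2 kcal/mol in free energy. One molecule ends as two, so vibration has turned into free motion: the entropy term alone comes to -12.0 kcal/mol; beside the entropy term stands -0.8 kcal/mol of zero-point energy and thermal enthalpy. Whatever the class, over 8,144 computed steps in which one molecule becomes two, the largest with 24 non-hydrogen atoms, around a median of -15.1 kcal/mol, four in five of the corrections lie from -17.1 kcal/mol to -13.3 kcal/mol; a step of an unknown class can go by this: take 15.1 kcal/mol off its electronic reaction energy, give or take 2.0 kcal/mol. The margin is too narrow for some kinds of splitting, though, which take off about 18 kcal/mol. Among 367 counted steps of this class the median correction is -13.5 kcal/mol; -14.4 kcal/mol to -12.9 kcal/mol holds four in five; this step lies over that range. On a further step of the class the estimate of the reaction energy in free energy is its electronic reaction energy less 13.5 kcal/mol, give or take 0.9 kcal/mol (how far that range reaches from its median); it is the correction's spread that the margin measures: how accurate the reaction energy is at this level is another matter. For this step the count of molecules alone leads to -63.5 kcal/mol, the calculation to -61.2 kcal/mol: a gap of 2.3 kcal/mol, outside the count's margin of 2.0 kcal/mol. With the class's median instead, -48.4 kcal/mol less 13.5 kcal/mol makes -61.9 kcal/mol, 0.7 kcal/mol away from the computed -61.2 kcal/mol, inside the class's margin of 0.9 kcal/mol; the nearer estimate is the class's; since the class's margin is the longer side of the class's range, a step beyond the end nearer the median can still lie inside that margin.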